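What does this ring do in the step below, and how high is its barrier?

Start with the drawing, and with what sits where: `c1cc(-c2ccncc2)cc([C:4]2=[CH:7][C:3](=[O:9])[C:8](=[O:6])[O:10]2)c1>>c1cc(-c2ccncc2)cc([C:4]([CH:7]=[C:3]=[O:9])=[O:10])c1.[C-:8]#[O+:6]`. The reactant `[O:9]=[C:3]1[CH:7]=[C:4](c2cccc(-c3ccncc3)c2)[O:10][C:8]1=[O:6]` is built on a five-membered ring of four carbons and one oxygen. C4 carries the aryl group, a benzene ring that bears a pyridine ring at the meta position, joined through the pyridine carbon para to the nitrogen. C4 is also bonded to the ring oxygen O10 and, by a double bond, to C7, which carries the one hydrogen on the ring. Next to C7 stands C3, a ketone carbon with O9 on it. Next to C3 stands C8, which has O6 as its carbonyl oxygen and is bonded to O10, so C8 is the carbonyl carbon of a cyclic ester, and C3 and C8 are adjacent carbonyl carbons.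

Now look at the right-hand side, where the ring is gone. The small product `[C-:8]#[O+:6]` is carbon monoxide, and it holds C8 and O6. The large product `[O:9]=[C:3]=[CH:7][C:4](=[O:10])c1cccc(-c2ccncc2)c1` holds all the other atoms: the aryl group is still on C4, O10 is a ketone oxygen on C4, and C7 is double-bonded to C3, the ketene carbon that bears O9.

Read the two sides against each other, one atom at a time. C8 has lost both of its ring neighbours: O10-C8 breaks and C8-C3 breaks. O10 is left on C4 alone, so O10-C4 rises to a double bond. C7-C4 drops to a single bond, and C3-C7 rises to a double bond. C8 leaves with O6, and the pair is drawn with a triple bond and formal charges, minus on carbon and plus on oxygen. Two bonds break, and no bond forms between atoms that were apart. One molecule goes in and two come out.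

The drawing gives no height for the barrier, so that part belongs to the calculation.

Each number in a solvent rests on single points at the gas-phase geometries, in electronic energy at B3LYP-D3(BJ)/def2-SVP, and is set against the gas phase; the barrier is counted from the minimum at the reactant end of the path; up to 0.5 kcal/mol counts as about the same. The calculation gives the step a barrier of 28.1 kcal/mol in the gas phase. For acetonitrile, the conductor-like model raises the barrier by 3.5 kcal/mol; SMD raises it by 4.8 kcal/mol. For toluene, the conductor-like model raises the barrier by 1.9 kcal/mol; SMD raises it by 3.0 kcal/mol. In the conductor-like model the barrier comes out 1.6 kcal/mol higher in acetonitrile than in toluene. Charges are IAO charges. The labelled atoms are the ring atoms C4, C7, C3, C8 and O10 with the carbonyl oxygens O6 and O9, and at them O10-C8 and C8-C3 break, O10-C4 and C3-C7 rise to double bonds, C7-C4 drops to a single bond, and C8-O6 ends as the triple bond of carbon monoxide. The labelled atoms bear about as much charge, whatever its sign, at the transition state as at the reactant end of the path. Of every 100 steps computed alike whose labelled atoms bear about as much charge, signs aside, at the transition state, acetonitrile in the conductor-like model lowers the barrier in 46, leaves it about the same in 36 and raises it in 18: this step is one of the 18 with the higher barrier; in SMD acetonitrile raises this step's barrier.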